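Let us begin with what the forecaster has on the board: the structures, the bonds that change, the level and the medium. It has no energy, no length and no charge from the calculation. The step in front of us is `COC/[CH:8]=[CH:9]/[CH:4]=[CH2:1].O=C[C:2](F)=[CH2:3]>>COC[C@H:8]1[CH:9]=[CH:4][CH2:1][C@:2](F)(C=O)[CH2:3]1`. As drawn, from left to right, this step is a Diels-Alder reaction. Of the two molecules, partner A is `[CH2:1]=[CH:4]/[CH:9]=[CH:8]/COC`, which bears C1, C4, C8 and C9, and partner B is `[CH2:3]=[C:2](F)C=O`, which bears C2 and C3.

Let us read the drawing slowly. Partner A ends in a bare methylene at C1, and C8 at its other end carries a methoxymethyl group. Partner B has a bare methylene at C3, while C2 carries both the fluorine and the formyl group. Two new bonds form, C1-C2 and C8-C3, and they close a ring of six carbons. C1-C4, C9-C8 and C2-C3 each drop to a single bond, and C4-C9 rises to a double bond. That much anyone at this board can read off the structures.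

Now we follow the forecaster from those structures. The forecaster judged C3 to be the most electrophilic and most accessible carbon of partner B. It reasoned that the contact from C8 to C3 should be the more developed one at the transition state. The forecaster argued that C1-C2 must build a carbon bearing fluorine and the aldehyde group. It expected that contact to stay long. It reasoned that the pairing of C3 with the substituted end of partner A would add to the cost. The forecaster expected a barrier somewhat above that of the parent pair of partners. The forecaster concluded that the transition state should lie early, since the shorter contact should still be short of its final length and the longer one should have barely begun.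

We turn to the calculation now and stay with geometry for a while. We begin at C3, where the optimised structure has C8-C3 measuring 2.07 Å at the transition state. The forecast of 2.10 Å for C8-C3 was 0.03 Å too long, which counts as a hit. Turning to the carbon with the fluorine, we find C1-C2 measuring 2.50 Å. The forecast of 2.48 Å for C1-C2 was 0.02 Å too short, which counts as a hit. For scale, we write beside them C8-C3 measuring 1.55 Å at the product end of the path and C1-C2 measuring 1.54 Å.

Lengths give us one view, and we want two further measures on the board. The charges are IAO charges and the bond orders are of Wiberg's kind, in the IAO basis, at B3LYP-D3(BJ)/def2-SVP. How far have the two new bonds come? The computed structure carries C8-C3 with a bond order of 0.45 at the transition state and C1-C2 with a bond order of 0.22. C8-C3 stands at 46% of its change in bond order, and C1-C2 stands at 23% of its change in bond order. On average the two forming bonds stand at 35% of their change in bond order. The blind forecast that the transition state would be early holds: this is an early transition state. As for the course of the reaction, the path runs in one stage.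

What of the remaining bonds on the board? Partner A shows C1-C4 with a bond order of 1.56 at the transition state and C9-C8 with a bond order of 1.41, with C4-C9 with a bond order of 1.37 between them. Partner B shows C2-C3 with a bond order of 1.41.

Next we look at the frontier orbitals of the two molecules. The gap from the HOMO of partner A to the LUMO of partner B at B3LYP-D3(BJ)/def2-SVP, 3.8 eV, is smaller than the gap from the HOMO of partner B to the LUMO of partner A at B3LYP-D3(BJ)/def2-SVP, 6.9 eV. Looking at each partner as a whole, partner A has given up 0.13 e of charge at the transition state, and partner B has taken up 0.13 e of charge at the transition state.

Only now do we write energies on the board. Unless something else is named, barriers are counted from the separated molecules and given in electronic energy, in the gas phase, at M06-2X/def2-TZVP//B3LYP-D3(BJ)/def2-SVP. The partners pay for reaching their shapes at the saddle point, and the electronic distortion energy of partner A at B3LYP-D3(BJ)/def2-SVP in the gas phase, 19.9 kcal/mol, is larger than that of partner B, 9.2 kcal/mol. Set against that cost we have an electronic interaction energy of -20.2 kcal/mol between the two distorted partners at the transition state at B3LYP-D3(BJ)/def2-SVP in the gas phase. Looking to the end of the step, the calculation gives a reaction energy of -45.9 kcal/mol between the separate, relaxed molecules of the two sides, in electronic energy at M06-2X/def2-TZVP//B3LYP-D3(BJ)/def2-SVP in the gas phase.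

On the height of the climb we have two values. The first entry on the board is a 9.0 kcal/mol barrier above the separated molecules, in electronic energy at B3LYP-D3(BJ)/def2-SVP in the gas phase. Our reference value is a 15.1 kcal/mol barrier above the separated molecules, in electronic energy at M06-2X/def2-TZVP//B3LYP-D3(BJ)/def2-SVP in the gas phase. The blind forecast of 20.5 kcal/mol for the barrier in electronic energy above the separated molecules at M06-2X/def2-TZVP//B3LYP-D3(BJ)/def2-SVP in the gas phase was 5.4 kcal/mol too high.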